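Let us begin with what the board shows. On one side we have `O=C(c1cccc([C:7]#[N+:8][S-:9])c1)C(F)(F)F`. C7 carries the aryl ring, N8 carries a formal positive charge, and S9, at the end of the chain, carries a formal negative charge. The aryl ring also bears a trifluoroacetyl group, meta to C7. On the other side we have `C[CH:6]=[CH2:2]`, in which C6 bears the methyl group and C2 is the methylene end. The chain therefore has two different ends, a carbon and a sulfur, and the alkene has two different ends as well, a substituted one and a methylene one.

There are two ways to pair these ends. In the substituted carbon at sulfur path, written out as `O=C(c1cccc([C:7]#[N+:8][S-:9])c1)C(F)(F)F.C[CH:6]=[CH2:2]>>C[C@H:6]1[S:9][N:8]=[C:7](c2cccc(C(=O)C(F)(F)F)c2)[CH2:2]1`, the methylene end C2 meets C7 and the methyl-bearing C6 meets S9. C7-C2 forms, S9-C6 forms, and we arrive at `C[C@@H]1CC(c2cccc(C(=O)C(F)(F)F)c2)=NS1`. In the substituted carbon at carbon path, written out as `O=C(c1cccc([C:7]#[N+:8][S-:9])c1)C(F)(F)F.C[CH:6]=[CH2:2]>>C[C@@H:6]1[C:7](c2cccc(C(=O)C(F)(F)F)c2)=[N:8][S:9][CH2:2]1`, the partners swap: C7-C6 forms, S9-C2 forms, and we arrive at `C[C@H:6]1[CH2:2][S:9][N:8]=[C:7]1c1cccc(C(=O)C(F)(F)F)c1`. Each product has a five-membered ring. On both paths C2-C6 drops to a single bond, and C7-N8, drawn as a triple bond at the start, drops to a double bond.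

The drawings leave several questions open, and we can write them down in turn. How far has each new bond come at each transition state? How high is each barrier? Do the two pairings differ in energy at the product end? And how is charge spread over the reacting atoms at the two transition states?

We start with the bonds, and for those we need a convention: by bond order is meant the Wiberg bond order in the IAO basis, by charge the IAO charge, at B3LYP-D3(BJ)/def2-SVP. Take the pairing that puts the methyl-bearing carbon on sulfur. C7-C2 has covered 28% of the way to its product bond order at the transition state of the substituted carbon at sulfur path, and S9-C6 has covered 23% of the way to its product bond order. Now we turn to the other pairing, where C6 goes to C7 and the methylene end goes to S9. C7-C6 has covered 28% of the way to its product bond order at the transition state of the substituted carbon at carbon path, and S9-C2 has covered 26% of the way to its product bond order. Where do these two structures stand along their paths? In the calculation, the transition state is early in both paths.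

Now for the heights, and here we fix the terms: what follows is electronic energy at ωB97M-V/def2-TZVP on geometries from B3LYP-D3(BJ)/def2-SVP in the gas phase wherever nothing else is named, with each barrier counted from the separated molecules. Setting the two paths side by side, the barrier in electronic energy above the separated molecules at ωB97M-V/def2-TZVP//B3LYP-D3(BJ)/def2-SVP in the gas phase on the substituted carbon at sulfur path, 8.3 kcal/mol, and that on the substituted carbon at carbon path, 9.2 kcal/mol, are about the same. Written as a gap, the barrier in electronic energy above the separated molecules at ωB97M-V/def2-TZVP//B3LYP-D3(BJ)/def2-SVP in the gas phase of the substituted carbon at carbon path and that of the substituted carbon at sulfur path lie 0.9 kcal/mol apart, which counts as about the same. As for the fork itself, the substituted carbon at sulfur path and the substituted carbon at carbon path lie too close to name a winner.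

The product end is next. The two rings are isomers: in one the methyl-bearing ring carbon is bonded to sulfur, and in the other it is bonded to the carbon of the carbon-nitrogen double bond. For these two rings, the reaction energy in electronic energy between the separate, relaxed molecules of the two sides at ωB97M-V/def2-TZVP//B3LYP-D3(BJ)/def2-SVP in the gas phase on the substituted carbon at sulfur path, -55.3 kcal/mol, and that on the substituted carbon at carbon path, -54.6 kcal/mol, are about the same.

Then we walk along the reacting atoms at the two transition states. At the carbon end of the chain, the charge on C7 at the transition state of the substituted carbon at sulfur path, 0.10 e, and that at the transition state of the substituted carbon at carbon path, 0.09 e, are about the same. At the sulfur end, the charge on S9 at the transition state of the substituted carbon at carbon path, 0.06 e, is more positive than that at the transition state of the substituted carbon at sulfur path, 0.02 e. What do the alkene carbons carry? With the methyl-bearing carbon going to sulfur, the calculation has a charge of -0.32 e on C2 at the transition state of the substituted carbon at sulfur path and a charge of -0.09 e on C6. With the methyl-bearing carbon going to carbon, it has a charge of -0.28 e on C2 at the transition state of the substituted carbon at carbon path and a charge of -0.14 e on C6.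

For the last line on the board we add that the barrier in electronic energy above the separated molecules at B3LYP-D3(BJ)/def2-SVP in the gas phase on the substituted carbon at sulfur path, 3.6 kcal/mol, is lower than that on the substituted carbon at carbon path, 4.8 kcal/mol.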